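On the board we have `c1ccc(cc1[C@H](c1c2c([nH]c1)[c:6](nc(N)n2)[O-:9])CC(=O)OC)Cl.[CH2:3](C=C)[Br:1]>>Nc1nc2c([c:6](n1)[O:9][CH2:3]C=C)[nH]cc2[C@H](CC(OC)=O)c1cccc(Cl)c1.[Br-:1]`. In the substrate, O9 carries the formal negative charge and sits on C6, a ring carbon with a ring nitrogen on one side and a fusion carbon on the other. In the allyl bromide, C3 is a methylene carbon with Br1 on one side and a vinyl group on the other. In kind, the step is a halide displacement at carbon by an aryloxide. Reading the drawing, O9-C3 forms and C3-Br1 breaks. In the product O9 bridges C6 and C3, and the bromide stands apart as an anion.

How high is the barrier of this step? And when we say the barrier, which number do we mean, given that one saddle point can be quoted in several ways? Let us fix our terms: counting starts at the separate molecules, in gas-phase electronic energy, save where noted. Geometries and energies rest on OrbMol v2, which is a neural network potential. In the calculation the saddle point has a 6.2 kcal/mol barrier in electronic energy above the separate molecules. The path began from one initial conformer.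

Now we turn to the kind of energy. Low modes after Grimme means that each vibration's entropy lies between that of a harmonic oscillator and that of a free rotor, the softer vibrations lying closer to the rotor, while zero-point energy and enthalpy stay harmonic. Free energy (298 K and 1 atm, Grimme's treatment of low modes) in place of electronic energy raises the barrier measured from the separated molecules by 13.2 kcal/mol. The saddle point then carries a 19.4 kcal/mol barrier in free energy above the isolated molecules.

Next, the zero of the count. With two partners on the board, where do we begin counting: with the two molecules apart, or with the two lying against each other as one pair? Here the calculation finds a 17.6 kcal/mol barrier in electronic energy above the partners' complex. The electronic barrier is 11.4 kcal/mol higher from the two partners' complex than from the separate molecules. Turning back to free energy, the same saddle point carries a 17.6 kcal/mol barrier in free energy above the complex of both partners. The potential imitates ωB97M-V in def2-TZVPD.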